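Which bonds change in `c1ccc(-[c:6]2nc[cH:9][n:1][n:5]2)cc1.C[C:2]#[CH:4]>>C[c:2]1[cH:9]cn[c:6](-c2ccccc2)[cH:4]1.[N:1]#[N:5]`, and how high is the barrier of this step?

C6-C4 and C9-C2 have to be made, and C6-N5 and N1-C9 have to be broken. The step drawn here, read from left to right, is a Diels-Alder reaction of a triazine or pyridazine with an alkyne in which dinitrogen leaves in the same kinetic step. From the saddle point the path followed at this level leads down to the aromatic ring and dinitrogen and passes the bicyclic adduct's geometry without stopping at a minimum.

The triazine `c1ccc(-[c:6]2nc[cH:9][n:1][n:5]2)cc1` is a six-membered ring of three nitrogen atoms and three carbon atoms. C6 carries a phenyl group and C9 a hydrogen. These two carbons stand opposite each other in the ring, linked on one side through N5 and N1 and on the other through a further nitrogen and a further carbon. The alkyne `[CH:4]#[C:2]C` is propyne, with a triple bond between C4 and C2. C4 carries a hydrogen and C2 a methyl group. With C6-N5 and N1-C9 broken, N5 and N1 are held by each other alone, as dinitrogen, and N5-N1 is a triple bond, while C4-C2 drops from a triple bond to an aromatic one. The new ring, in `C[c:2]1[cH:9]cn[c:6](-c2ccccc2)[cH:4]1`, is a pyridine of six atoms, one of them nitrogen, and its new bonds link C6 to C4 and C9 to C2. There C6 bears the phenyl group, C4 and C9 a hydrogen each, and C2 the methyl group.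

In this class two molecules meet at the saddle point; its barriers here are measured from the separated molecules, at B3LYP-D3(BJ)/def2-SVP, gas phase, on that level's own geometries and harmonic frequencies. The zero-point energy is the vibrational energy left at absolute zero; the saddle point's share less the starting point's is added to the electronic barrier. +1.0 kcal/mol: that is the correction of this step, whose barrier is 21.8 kcal/mol in electronic energy and 22.8 kcal/mol with zero-point energy. +0.7 kcal/mol is the median correction over 40 of the class's steps, and +0.4 kcal/mol to +1.1 kcal/mol holds four in five of them; the step told here lies inside that range. An estimate for a further step of the class: its electronic barrier and 0.7 kcal/mol on top, give or take 0.4 kcal/mol; at least four counted steps in five bear that out. For this step the sum is 22.5 kcal/mol, the computed barrier 22.8 kcal/mol: a gap of 0.3 kcal/mol, inside the margin.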